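`c1ccc([N+:1](=[CH2:7])[O-:5])cc1.FC[C:2]#[CH:3]>>FC[C:2]1=[CH:3][O:5][N:1](c2ccccc2)[CH2:7]1`

`CC[N+:1](=[CH2:7])[O-:5].FC[C:2]#[CH:3]>>CC[N:1]1[CH2:7][C:2](CF)=[CH:3][O:5]1`

As drawn, from left to right, either reaction is a 1,3-dipolar cycloaddition of a nitrone to an alkyne.

The single change between the two structures lies on N1: the phenyl member carries a phenyl ring there, the ethyl member an ethyl group. Everything else in the two drawings is shared. In each nitrone, N1 bears a formal positive charge and is double-bonded to the methylene carbon C7 and single-bonded to O5, which bears a formal negative charge. The partner in both reactions is a terminal alkyne, with a fluoromethyl group on C2 and a hydrogen on C3. Two bonds form in each member: C7-C2 closes one side of the new ring and O5-C3 closes the other. No bond breaks as drawn. C7-N1 drops to a single bond, and C2-C3 drops to a double bond. The varied group thus stands on an atom of the reacting unit: N1 forms no new bond itself, and its neighbours C7 and O5 each gain one. Each product is a five-membered ring of N1, C7, C2, C3 and O5, with no formal charges and with the fluoromethyl group on C2.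

The zero of both barriers is the separated molecules; the level and the medium stay the same throughout: B3LYP-D3(BJ)/def2-SVP, in the gas phase; which barrier is the lower is said only for gaps over 1.0 kcal/mol; the geometries come from B3LYP-D3(BJ)/def2-SVP for both kinds of energy, the harmonic frequencies from the same level; for the free energies every molecule counts as an ideal gas at 1 atm and 298.15 K; from two separated molecules a barrier in free energy also counts the free motion that is lost when the two move as one at the saddle point, which the electronic energy leaves out. In electronic energy the barrier is 2.4 kcal/mol for the phenyl member and 5.2 kcal/mol for the ethyl member; between the two lies a gap of 2.8 kcal/mol, the phenyl member being the lower. The barriers in free energy are 16.3 kcal/mol for the phenyl member and 19.1 kcal/mol for the ethyl member; the phenyl member's is the lower by 2.8 kcal/mol. Between electronic energy and free energy the two barriers move by +13.9 kcal/mol (the phenyl member) and +13.9 kcal/mol (the ethyl member): taken as the ethyl member's barrier less the phenyl member's, the gap is +2.8 kcal/mol before the change and after, the same to the tenth. With 264 pairs of 272 reactions of this class counted, barriers move by 13.4 kcal/mol in the median, gaps by 0.5 kcal/mol, each taken without its sign; in eight of ten pairs the gap moves by 0.9 kcal/mol at most; of the 181 pairs whose gap is called in electronic energy, the order in free energy is the same in 162, the reverse in none and too close to call in 19; this pair is among those counted. With a further pair of the class in view, take the gap in electronic energy as the estimate of the gap in free energy, usually to within 0.9 kcal/mol; a barrier by itself moves by 13.4 kcal/mol in the median, at least twice as far as a gap (0.5 kcal/mol); these numbers leave aside how near the harmonic treatment comes to the truth. Here the gap moves by 0.0 kcal/mol, which is within the allowance of 0.9 kcal/mol; the order of the two holds, with the phenyl member the lower in electronic energy as in free energy.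

How often such an estimate holds was counted on some computed cases of the class; for further cases it may hold less often.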